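In `C[C:9]1=[CH:4][S:2][C@@H:5]1Cl>>C/[C:9]([CH:4]=[S:2])=[CH:5]\Cl` the bond that has to be broken is S2-C5, and the bonds that have to be made are the double bonds S2-C4 and C9-C5. The step drawn here, read from left to right, is a four-electron ring opening of a 2H-thiete. The reactant is a four-membered ring of three carbons and one sulfur, with a methyl group on one alkene carbon and a chlorine on the saturated carbon. C5 carries that chlorine and one hydrogen and is a stereocentre as drawn; C9 bears the methyl group, and C4 bears one hydrogen. The product is an open chain, a thioaldehyde, with the sulfur S2 as the terminal atom on C4. C4-C9, double in the ring, drops to a single bond. The new alkene carries the methyl group and the thioaldehyde carbon C4 on C9, and the chlorine and a hydrogen on C5. It is drawn with the chlorine on the same side as the methyl group, across from C4. The stereocentre at C5 is gone on the product side. The geometries, the harmonic frequencies and the energies all come from one level, B3LYP-D3(BJ)/def2-SVP in the gas phase; throughout this class one molecule becomes another; both reaction energies are differences between the reactant and the product, each at its lowest located minimum, product side less reactant side; 298.15 K, every species an ideal gas at 1 atm. This step has an electronic reaction energy of -11.6 kcal/mol; in free energy it stands at -12.2 kcal/mol: a correction of -0.6 kcal/mol. By itself the entropy term is -0.9 kcal/mol: no molecule is gained or lost, so little free motion is traded for vibration or back; the rest of the correction, +0.3 kcal/mol, is zero-point energy and thermal enthalpy. Class aside, over 14,077 computed steps in which one molecule becomes another, none larger than 26 non-hydrogen atoms, the median of the corrections is 0.0 kcal/mol and four in five fall between -1.7 kcal/mol and +2.8 kcal/mol; without a class to go by, the estimate is the electronic reaction energy itself, give or take 2.8 kcal/mol. -0.9 kcal/mol is the median correction of 52 counted steps of this one class; four in five of them lie from -1.5 kcal/mol to -0.2 kcal/mol; the step told here stands inside that range. On a further step of the class the estimate of the reaction energy in free energy is its electronic reaction energy less 0.9 kcal/mol, give or take 0.7 kcal/mol, that range's farthest reach from its median; such a margin covers the correction alone and says nothing of how accurate either reaction energy is. Here the rule by the count of molecules leaves -11.6 kcal/mol as it stands, and the calculation gives -12.2 kcal/mol: a gap of 0.6 kcal/mol, inside that rule's margin of 2.8 kcal/mol. By the class's median, -11.6 kcal/mol less 0.9 kcal/mol, the estimate for this step is -12.5 kcal/mol: a gap of 0.3 kcal/mol to the computed -12.2 kcal/mol, inside the class's margin of 0.7 kcal/mol; on this step the class's rule is the closer of the two.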